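`Clc1ccc([C:3]#[N+:6][S-:9])cc1.c1coc([C:4]#[CH:5])n1>>Clc1ccc(-[c:3]2[n:6][s:9][cH:5][c:4]2-c2ncco2)cc1`

`Clc1ccc([C:3]#[N+:6][S-:9])cc1.C[C:4]#[CH:5]>>C[c:4]1[c:3](-c2ccc(Cl)cc2)[n:6][s:9][cH:5]1`

Taken from left to right as drawn, each of the two reactions is a 1,3-dipolar cycloaddition of a nitrile sulfide to an alkyne.

One group separates these two reactions: the oxazol-2-yl member has an oxazol-2-yl ring on C4 of the alkyne, and the methyl member has a methyl group there. As someone who makes such rings, I start with what goes in. Each left-hand side holds two molecules. One is the same nitrile sulfide in both reactions, with a chlorophenyl ring on C3, a triple bond C3-N6, a formal plus charge on N6 and a formal minus charge on S9. The other is a terminal alkyne with a triple bond C4-C5 and a hydrogen on C5. Each right-hand side holds one molecule, and that molecule has a new five-membered ring. The atoms of this ring are C3, N6, S9, C5 and C4, in that order. The right-hand side has two bonds that the left-hand side lacks: C3-C4 forms and S9-C5 forms. No link between two atoms is gone. C3-N6 and C4-C5 are triple bonds on the left and ring bonds on the right, and the formal charges on N6 and S9 are gone. The changed group sits directly on C4 on both sides, on an atom whose bonds change: on the left C4 is an alkyne carbon, and on the right it is a ring carbon bonded to C3.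

For both members the reaction energy is taken between the separate, relaxed molecules of the two sides, right-hand side less left-hand side; the reaction energies compared are electronic ones, from the single level B3LYP-D3(BJ)/def2-SVP; the same structures, those optimised in the gas phase, are used in both media; lower means further towards the negative; at 1.0 kcal/mol or less apart, two reaction energies are too close to call.

The oxazol-2-yl member has a reaction energy of -81.4 kcal/mol in the gas phase, the methyl member one of -77.2 kcal/mol; the oxazol-2-yl member's reaction energy is the lower of the two, by 4.2 kcal/mol.

For the reaction energy in a conductor-like polarizable continuum model of acetonitrile the calculation returns -77.6 kcal/mol for the oxazol-2-yl member and -73.9 kcal/mol for the methyl member, so that the oxazol-2-yl member lies 3.7 kcal/mol lower.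

The difference, the methyl member's reaction energy less the oxazol-2-yl member's, is itself a reaction energy: that of a formal exchange, the methyl member's reaction run forwards and the oxazol-2-yl member's run backwards.

As the medium changes, the oxazol-2-yl member's reaction energy shifts by +3.8 kcal/mol, the methyl member's by +3.3 kcal/mol; the difference was +4.2 kcal/mol and becomes +3.7 kcal/mol: a change of 0.5 kcal/mol.

Within the class (434 counted pairs from 325 reactions), a pair's difference changes by a median of 0.4 kcal/mol, against 3.4 kcal/mol for a reaction energy alone, both as sizes; in eight pairs out of ten the change is 0.9 kcal/mol or less; for the 229 pairs that can be ranked in the gas phase, the ranking in the conductor-like model of acetonitrile is the same in 196, reversed in 6 and too close to call in 27; this pair is one of the pairs counted for the class.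

For a pair of the class that was not counted, no correction is applied: the difference in the gas phase is taken over in the conductor-like model of acetonitrile, and eight times out of ten that misses by 0.9 kcal/mol or less; of the 229 ranked pairs the ranking survives in 196; for a single reaction energy the median shift is 3.4 kcal/mol: at least twice a difference's 0.4 kcal/mol; the 0.9 kcal/mol reflects how the differences scatter, not how accurate the continuum model is.

This pair's own difference changes by 0.5 kcal/mol between the two settings, within the rule's 0.9 kcal/mol; the ranking is the same both times: the oxazol-2-yl member lies lower in the gas phase and in the conductor-like model of acetonitrile.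

How often such an estimate holds was counted on some computed cases of the class; for further cases it may hold less often.

On the same geometries the more reliable ωB97M-V/def2-TZVP gives gas-phase reaction energies of -89.4 kcal/mol for the oxazol-2-yl member and -84.4 kcal/mol for the methyl member.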